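Which bonds have to be made and broken in `CCOc1ccc[c:8]([O:2][C:5](C)=[S:3])c1>>CCOc1ccc[c:8]([S:3][C:5](C)=[O:2])c1`? C8-S3 has to form and C8-O2 has to break.

As drawn, from left to right, this step is a 1,3 shift of an aryl group from oxygen to sulfur in O-aryl thiono compounds.

What is the reactant? It is one neutral molecule built on a benzene ring with two substituents. The ring carbon C8 bears the oxygen O2, and an ethoxy group stands meta to C8. O2 bridges C8 and C5 through two single bonds.

What sits at the reacting atoms? C8 carries no hydrogen; each of its two ring neighbours carries one, and one of these neighbours links C8 to the ring carbon with the ethoxy group. C5 bears a methyl group and is double-bonded to the sulfur S3. C5 is the one neighbour of S3 in the reactant.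

What is new in the product? The ring carbon C8 now bears sulfur, and S3 bridges C8 and C5. O2-C5 rises to a double bond, C5-S3 drops to a single bond, and O2 is now a terminal oxygen on C5.

The geometries come from B3LYP-D3(BJ)/def2-SVP; the barriers, electronic energies in the gas phase, count from the reactant at its lowest located minimum. -2.8 kcal/mol: by so much this step's barrier moves from M06-2X/def2-TZVP, 48.0 kcal/mol, to ωB97M-V/def2-TZVP, 45.2 kcal/mol. In its class the 253 steps computed alike have a median move of -2.6 kcal/mol; eight of ten moves range from -2.8 kcal/mol to -2.4 kcal/mol: this step lies at the lower edge of that span. The ωB97M-V/def2-TZVP barrier of a next step computed alike is estimated from its M06-2X/def2-TZVP barrier by adding the class's median, and 0.2 kcal/mol is the allowance: it held in eight of ten or more of these steps. Taken as it is, this step's barrier at M06-2X/def2-TZVP misses the one at ωB97M-V/def2-TZVP by 2.8 kcal/mol; with the median added it reads 45.4 kcal/mol and misses by 0.2 kcal/mol: within the allowance. This step is itself among the 253 steps counted.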